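`Clc1ccc([C:8]([C:4]2=[C:9]([CH3:1])CCC2)=[O:2])cc1>>Clc1ccc(/[C:8](=[C:4]2\CCC[C:9]2=[CH2:1])[OH:2])cc1`

`CC(C)[C:8]([C:4]1=[C:9]([CH3:1])CCC1)=[O:2]>>CC(C)/[C:8](=[C:4]1\CCC[C:9]1=[CH2:1])[OH:2]`

The two reactions shown share their class: either one, taken from left to right as drawn, is a [1,5] sigmatropic shift of hydrogen from a methyl group, cis to the carbonyl group, to the oxygen of an enone or enal, giving a dienol.

One group separates the two reactions: C8 carries a 4-chlorophenyl ring in the 4-chlorophenyl member and an isopropyl group in the isopropyl member. On the left-hand side of each reaction stands a ketone built on a cyclopentene ring. C8 is the carbonyl carbon, bonded to O2 and joined to the ring carbon C4. The neighbouring ring carbon C9 carries the methyl carbon C1, and H1 is one of the hydrogens on C1. On the right-hand side stands the dienol, with the former H1 now on O2 as part of a hydroxyl group on C8. The five-membered ring remains, and C4 and C9 each bear a double bond outside it.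

The right-hand side has the H1-O2 bond, which the left-hand side lacks, and the H1-C1 bond is gone. C1-C9 rises to a double bond, and so does C4-C8. C9-C4 drops to a single bond, and so does C8-O2. All of this is the same in both members.

On both sides the changed group sits directly on C8, an atom whose bonds change. Only C8 lies between the group and O2, while three atoms, C8, C4 and C9, lie between the group and C1.

The same structures, those optimised at B3LYP-D3(BJ)/def2-SVP, are used at both levels; either member's reaction energy is a difference between the reactant and the product, each at its lowest located minimum: right-hand side less left-hand side; lower means further towards the negative; at 1.0 kcal/mol or less apart, two reaction energies are too close to call; what is compared throughout is the electronic reaction energy in the gas phase.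

For the reaction energy at B3LYP/def2-SVP the calculation returns 12.3 kcal/mol for the 4-chlorophenyl member and 13.6 kcal/mol for the isopropyl member: a difference of 1.3 kcal/mol, and the 4-chlorophenyl member lies lower.

Taken at B3LYP-D3(BJ)/def2-SVP, the reaction energy is 12.4 kcal/mol in the 4-chlorophenyl member's case and 13.4 kcal/mol in the isopropyl member's; neither is named as the lower, since 1.0 kcal/mol is too close to call.

The difference, the isopropyl member's reaction energy less the 4-chlorophenyl member's, is itself a reaction energy: that of a formal exchange, the isopropyl member's reaction run forwards and the 4-chlorophenyl member's run backwards.

The shifts from B3LYP/def2-SVP to B3LYP-D3(BJ)/def2-SVP are +0.1 kcal/mol (the 4-chlorophenyl member) and -0.2 kcal/mol (the isopropyl member): the difference goes from +1.3 kcal/mol to +1.0 kcal/mol, a change of 0.3 kcal/mol.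

In this class, where 148 pairs of 120 reactions are counted, the median shift of a reaction energy is 0.3 kcal/mol in size, the median change of a difference 0.3 kcal/mol; eight in ten differences change by 0.9 kcal/mol or less; a lower member can be named at B3LYP/def2-SVP in 95 pairs: at B3LYP-D3(BJ)/def2-SVP the same member is lower in 77, the other in none, and the call is too close in 18; this pair is one of the pairs counted for the class.

On a further pair from this class, take the difference at B3LYP-D3(BJ)/def2-SVP to be its value at B3LYP/def2-SVP: within 0.9 kcal/mol of that value eight times out of ten; of the 95 ranked pairs the ranking survives in 77; in this class one reaction energy alone shifts no more than a difference changes: 0.3 kcal/mol against 0.3 kcal/mol in the median; what is measured is the change of level, not the error of either level.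

For this pair the rule is off by 0.3 kcal/mol, a miss within the 0.9 kcal/mol that covers eight pairs in ten; the ranking that can be given at B3LYP/def2-SVP, with the 4-chlorophenyl member lower, is too close to call at B3LYP-D3(BJ)/def2-SVP.

How often such an estimate holds was counted on some computed cases of the class; for further cases it may hold less often.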